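In `O[CH2:9]O.C=[CH:8][N:2](C)O>>C=[CH:8][CH:9](O)O.C[NH:2]O`, hydroxyl groups and a methyl group sit next to the reacting atoms: two hydroxyl groups on C9, and one hydroxyl group and one methyl group on N2. The steps of one class all share one pattern of changing bonds between the same elements; in this step a carbon-carbon bond forms, a hydrogen-nitrogen bond forms, a carbon-hydrogen bond breaks and a carbon-nitrogen bond breaks; the members are steps that start from two molecules, taken from a public data set and computed anew. The class takes in which changing bonds share an atom and leaves out all else in a structure; in size the members go up to 10 non-hydrogen atoms.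

Which molecules meet? `O[CH2:9]O` is methanediol: its one carbon, C9, bears the two hydroxyl groups, H9 and one further hydrogen. `C=[CH:8][N:2](C)O` is a hydroxylamine in which N2 carries a vinyl group through C8. That carbon is the inner end of the vinyl group: it bears one hydrogen and has a double bond to a methylene end.

Which bonds change? In methanediol, C9-H9 breaks. In the hydroxylamine, N2-C8 breaks. Between the two molecules, C9-C8 forms and H9-N2 forms. At the saddle point the reacting atoms C9, H9, N2 and C8 form a ring of four atoms.

What is new in the products? In `C=[CH:8][CH:9](O)O`, the new C9-C8 bond gives C9 a vinyl group in place of H9, and C8 bears C9 in place of N2. In `C[NH:2]O`, N2 bears the former H9 in place of the vinyl group.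

On geometries from B3LYP-D3(BJ)/def2-SVP throughout: electronic energies in the gas phase, with barriers from the separated molecules.

From B3LYP-D3(BJ)/def2-SVP to ωB97M-V/def2-TZVP this step's barrier goes from 61.8 kcal/mol to 67.7 kcal/mol: by +5.9 kcal/mol. Its class, 130 steps computed alike, has a median of +4.6 kcal/mol for that change, with eight of ten from +3.1 kcal/mol to +6.4 kcal/mol: this step lies inside that span. What carries over to a next step computed alike is the barrier at B3LYP-D3(BJ)/def2-SVP plus the class's median, with an allowance of 1.8 kcal/mol, as an estimate of the barrier at ωB97M-V/def2-TZVP: in the class itself that held for eight of ten or more of the steps. This step's own barriers, 61.8 kcal/mol at B3LYP-D3(BJ)/def2-SVP and 67.7 kcal/mol at ωB97M-V/def2-TZVP, differ by 5.9 kcal/mol; the sum with the median, 66.4 kcal/mol, is 1.3 kcal/mol off, within the allowance. This step is one of the 130 steps counted.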